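We begin with the left-hand structure of `FC(F)(F)c1cccc([N+:3](=[CH2:2])[CH-:9]/[CH:7]=[CH:10]\[CH3:8])c1>>FC(F)(F)c1cccc([N:3]([CH3:2])/[CH:9]=[CH:7]\[CH:10]=[CH2:8])c1` and read off which groups sit on the reacting atoms. N3 carries the aryl ring, and on that ring the trifluoromethyl group stands meta to N3. N3 also bears the formal positive charge and a double bond to C2, a methylene carbon with two hydrogens. Its third neighbour, C9, bears the formal negative charge and one hydrogen. From C9 the chain goes on to C7, then by a double bond to C10, then to C8, a methyl carbon, and H8 is one of its three hydrogens. Counting along the chain from C8 through C10, C7, C9 and N3 to C2 gives six atoms, with a methyl group at one end and a methylene group at the other.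

Now the right-hand structure. The former H8 stands on C2, which has become a methyl carbon on N3, and C8 has become a methylene end. So H8-C2 forms and H8-C8 breaks. C8-C10 rises to a double bond, C7-C9 rises to a double bond, C10-C7 drops to a single bond, and N3-C2 drops to a single bond. The formal charges on N3 and C9 are gone, and the aryl ring with its trifluoromethyl group is drawn alike on both sides.

As drawn, from left to right, this step is a [1,6] shift of hydrogen from a methyl group, cis to the dipole on the far carbon of the vinyl group, to the methylene end of a vinyl azomethine ylide, giving an N-methyl-1-aminodiene.

Before we walk along the path, a word on our terms: unless something else is named, an energy here is an electronic energy at B3LYP-D3(BJ)/def2-SVP in the gas phase and a barrier is counted from the minimum at the reactant end of the path. Likewise, by bond order is meant the Wiberg bond order in the IAO basis, by charge the IAO charge. The path runs in one stage.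

Where does the transition state lie? The transition state is reached at 31% of the stretch of the path in which the bonds change. Our eyes go to H8, with C2 on one side and C8 on the other, and the point at 31% of the stretch of the path in which the bonds change has an electronic energy at B3LYP-D3(BJ)/def2-SVP in the gas phase of 2.4 kcal/mol above the minimum at the reactant end of the path, with 1.57 Å for H8-C2 (bond order 0.30), 1.24 Å for H8-C8 (0.63).

How high is the barrier? The calculation gives a 2.4 kcal/mol barrier in electronic energy above the minimum at the reactant end of the path at B3LYP-D3(BJ)/def2-SVP in the gas phase. Beside it stands a 4.8 kcal/mol barrier in electronic energy above the minimum at the reactant end of the path at ωB97M-V/def2-TZVP//B3LYP-D3(BJ)/def2-SVP in the gas phase.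

How far has the change in bond order gone at the transition state? The two forming and breaking bonds have made 28% of their change in bond order at the transition state, on average: by that measure (under 40% early, over 60% late) it is early; where it lies on the way, in per cent of the stretch, is another measure.

Then we return to H8 and its two carbons, C2 and C8, and the point at 75% of the stretch of the path in which the bonds change has an electronic energy at B3LYP-D3(BJ)/def2-SVP in the gas phase of 17.4 kcal/mol below the minimum at the reactant end of the path, with 1.11 Å for H8-C2 (bond order 0.86), 1.82 Å for H8-C8 (0.08).

From the point at 75% of that stretch the energy has 9.6 kcal/mol yet to fall to the minimum at the product end of the path. For the whole step we have a -27.0 kcal/mol reaction energy in electronic energy between the minima at the two ends of the path at B3LYP-D3(BJ)/def2-SVP in the gas phase.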